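At the reactant end of the path stands one molecule, `C[S@](=O)CCC[Si](C)(C)C`, with all its bonds as drawn. The step as drawn is `C[Si](C)(C)C[CH2:1][CH2:7][S@:3](C)=[O:8]>>C[S:3][OH:8].C[Si](C)(C)C[CH:1]=[CH2:7]`.

As drawn, from left to right, this step is a sulfoxide syn elimination.

The sulfur atom S3 is drawn with a defined configuration and carries a methyl group, the oxygen O8 and the methylene carbon C7. C7 is joined to C1, and C1 carries H1, a further hydrogen and a methylene group that bears the trimethylsilyl group. H1 thus stands on the carbon next to C7, and O8 stands on the sulfur bound to C7. The right-hand side of the drawing holds two molecules. One is `C[S:3][OH:8]`, in which S3 keeps its methyl group and O8 now carries the former H1. The other is `[CH2:7]=[CH:1]C[Si](C)(C)C`, in which C1 and C7 remain joined and the silicon-bearing methylene group remains on C1. Reading the two sides against each other, H1-O8 forms, H1-C1 breaks and C7-S3 breaks, while C1-C7 rises to a double bond and S3-O8 drops to a single bond. The whole sulfur unit leaves C7, and H1 passes from a carbon to an oxygen.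

Unless something else is named, an energy here is an electronic energy at B3LYP-D3(BJ)/def2-SVP in the gas phase, and a barrier is counted from the minimum at the reactant end of the path. Bond orders are Wiberg bond orders in the IAO basis.

For H1, with its two partners C1 and O8, and for C7-S3, 23% into the stretch of the path in which the bonds change, the electronic energy at B3LYP-D3(BJ)/def2-SVP in the gas phase stands at 13.0 kcal/mol above the minimum at the reactant end of the path; H1-O8 is 1.81 Å long (bond order 0.08), H1-C1 is 1.11 Å long (0.84), C7-S3 is 2.13 Å long (0.72).

Where does the transition state lie on the way from H1-C1 to H1-O8? The transition state comes at 55% of the stretch of the path in which the bonds change. What are the lengths and bond orders of H1-O8, H1-C1 and C7-S3 at that point? 55% into the stretch of the path in which the bonds change, the electronic energy at B3LYP-D3(BJ)/def2-SVP in the gas phase stands at 25.0 kcal/mol above the minimum at the reactant end of the path; H1-O8 is 1.30 Å long (bond order 0.40), H1-C1 is 1.32 Å long (0.48), C7-S3 is 2.42 Å long (0.41). How far have H1-O8, H1-C1 and C7-S3 come there, judged as a set? Judged by how far the bond changes have come at the transition state, 51% on average (under 40% early, over 60% late), the transition state is central; the per cent of the stretch says where it lies on the way, which is another measure.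

How high is the transition state for the loss of H1 from C1 and of S3 from C7? The calculation finds a barrier of 25.0 kcal/mol in electronic energy above the minimum at the reactant end of the path at B3LYP-D3(BJ)/def2-SVP in the gas phase. Beside it stands a barrier of 35.4 kcal/mol in electronic energy above the minimum at the reactant end of the path at ωB97M-V/def2-TZVP//B3LYP-D3(BJ)/def2-SVP in the gas phase.

Along the path the bonds change in one stage.

Beyond the transition state, the bonds to look at are again C7-S3, H1-O8 and H1-C1: 97% into the stretch of the path in which the bonds change, the electronic energy at B3LYP-D3(BJ)/def2-SVP in the gas phase stands at 9.4 kcal/mol above the minimum at the reactant end of the path; H1-O8 is 0.99 Å long (bond order 0.79), H1-C1 is 1.88 Å long (0.07), C7-S3 is 2.78 Å long (0.08).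

The point at 97% of that stretch is not the path's end: its energy stands 7.5 kcal/mol above the minimum at the product end of the path. The step has a reaction energy in electronic energy between the minima at the two ends of the path at B3LYP-D3(BJ)/def2-SVP in the gas phase that comes to 1.9 kcal/mol. The def2-SVP basis is too small for the bonds of oxidised sulfur. This step's reaction energy is better taken from ωB97M-V/def2-TZVP, which on the same geometries gives +9.2 kcal/mol.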